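The step joins `[CH:7]#[N+:3][CH2-:4]` and `[CH2:8]=[C:1](C)C(C)=O` to give `CC(=O)[C@:1]1(C)[CH:7]=[N:3][CH2:4][CH2:8]1`. In the three-atom partner, C7 bears one hydrogen and is drawn with a triple bond to the positively charged N3, and the methylene carbon C4 on the other side of N3 carries the formal negative charge. In the enone, C1 bears a methyl group and the acetyl group, and C8 is an unsubstituted methylene end. C7-C1 forms and C4-C8 forms in the same step, so a five-membered ring closes. In the product C1 is a quaternary carbon, C1-C8 drops to a single bond, and C7-N3 drops to a double bond. The transition state treated is the one with the acetyl carbonyl group s-trans to the C1-C8 double bond.

From the structures, the forecaster reasoned that the ylide would react readily with an alkene conjugated to a carbonyl group. It expected the methyl and acetyl groups on C1 to add some cost at that end. The barrier should therefore be somewhat above that of the easiest additions of this kind. For the reaction energy, the forecaster argued that two new sigma bonds would be paid for only with pi bonding and the charge separation of the ylide. It expected the quaternary carbon and the ring to take back part of that gain.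

Before any energy, the convention: the level is ωB97M-V/def2-TZVP//B3LYP-D3(BJ)/def2-SVP in the gas phase and the energies are given in electronic energy, unless something else is named; a barrier is counted from the separated molecules. The saddle point lies at a barrier of 4.0 kcal/mol in electronic energy above the separated molecules at ωB97M-V/def2-TZVP//B3LYP-D3(BJ)/def2-SVP in the gas phase. The blind forecast of 8.0 kcal/mol for the barrier in electronic energy above the separated molecules at ωB97M-V/def2-TZVP//B3LYP-D3(BJ)/def2-SVP in the gas phase was 4.0 kcal/mol too high. For the product side the calculation finds a reaction energy of -72.9 kcal/mol in electronic energy between the separate, relaxed molecules of the two sides at ωB97M-V/def2-TZVP//B3LYP-D3(BJ)/def2-SVP in the gas phase. As to this second quantity, the blind forecast of -61.0 kcal/mol for the reaction energy in electronic energy between the separate, relaxed molecules of the two sides at ωB97M-V/def2-TZVP//B3LYP-D3(BJ)/def2-SVP in the gas phase was 11.9 kcal/mol too high.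

The same saddle point can be quoted in further kinds of energy. With vibrations included, going from electronic energy to electronic energy with zero-point energy at B3LYP-D3(BJ)/def2-SVP in the gas phase raises the barrier, counted from the separated molecules, by 1.4 kcal/mol. Next, going from electronic energy to enthalpy at B3LYP-D3(BJ)/def2-SVP in the gas phase moves the barrier, counted from the separated molecules, by 0.8 kcal/mol, which counts as about the same. The harmonic free energy gives a barrier of 17.3 kcal/mol in free energy (harmonic, 1 atm) above the separated molecules at ωB97M-V/def2-TZVP//B3LYP-D3(BJ)/def2-SVP in the gas phase. With the other treatment of the low modes, the result is a barrier of 17.5 kcal/mol in free energy (low modes after Grimme, 1 atm) above the separated molecules at ωB97M-V/def2-TZVP//B3LYP-D3(BJ)/def2-SVP in the gas phase. The standard state of a free energy fixes the concentration or pressure to which every species is referred, and for dissolved species the convention is unit molarity. Referred to that state, the addition has a barrier of 15.6 kcal/mol in free energy (low modes after Grimme, 1 M) above the separated molecules at ωB97M-V/def2-TZVP//B3LYP-D3(BJ)/def2-SVP in the gas phase.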